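`Fc1ccc([C:3]#[N+:5][O-:6])cc1.C[C:4]#[CH:7]`

The ring in which the bonds change holds five atoms, C3, N5, O6, C7 and C4, and the step that closes it is drawn as `Fc1ccc([C:3]#[N+:5][O-:6])cc1.C[C:4]#[CH:7]>>C[c:4]1[c:3](-c2ccc(F)cc2)[n:5][o:6][cH:7]1`. The step drawn here, read from left to right, is a 1,3-dipolar cycloaddition of a nitrile oxide to an alkyne. On the left stands the nitrile oxide `[O-:6][N+:5]#[C:3]c1ccc(F)cc1`, in which C3 is triple-bonded to N5, N5 carries the formal positive charge and O6 the formal negative charge. A fluorophenyl group stands on C3, its fluorine para to that carbon. The partner is propyne, `[CH:7]#[C:4]C`, a terminal alkyne with the triple bond C4-C7: C4 bears the methyl group and C7 bears the hydrogen. On the right stands one molecule, the isoxazole `C[c:4]1[cH:7][o:6][n:5][c:3]1-c1ccc(F)cc1`, with no formal charge on any atom. Two bonds form. The new bond C3-C4 joins the nitrile oxide carbon to the methyl-bearing alkyne carbon, and the new bond O6-C7 joins the oxygen to the hydrogen-bearing alkyne carbon. The fluorophenyl group and the methyl group stand on the two atoms of C3-C4. C3-N5 and C4-C7 are triple bonds on the left, and each is a double bond in the Kekulé drawing of the product. No bond between labelled atoms is gone on the product side. In this class two molecules become one; everything here is at B3LYP-D3(BJ)/def2-SVP in the gas phase, the geometries and harmonic frequencies too; a reaction energy here is the product side's energy less the reactant side's, taken between the separate, relaxed molecules of the two sides. The electronic reaction energy of this step, -78.0 kcal/mol, becomes -72.9 kcal/mol with zero-point energy: the correction amounts to +5.1 kcal/mol. Zero-point energy is what vibrations hold even at absolute zero; two molecules end as one, so free motion has turned into further vibrations, and the product side holds more zero-point energy. Class aside, over 22,029 computed steps in which two molecules become one, none larger than 28 non-hydrogen atoms, +4.5 kcal/mol is the median correction, and from +3.4 kcal/mol to +5.6 kcal/mol lie four in five; a step of an unknown class can go by this: add 4.5 kcal/mol to its electronic reaction energy, give or take 1.1 kcal/mol. That count is mostly of cycloadditions, though, and a whole class of any kind can lie outside its margin. Counting this class alone, 231 steps give a median correction of +4.7 kcal/mol, four in five between +3.9 kcal/mol and +5.1 kcal/mol; this step lies at the upper end of that range. The reaction energy with zero-point energy of a further step of this class is estimated by its electronic reaction energy plus 4.7 kcal/mol, the margin being 0.8 kcal/mol, that range's farthest reach from its median; a margin here is on the correction alone, not on the reaction energy's own accuracy. On this step the coarser rule gives -73.5 kcal/mol against -72.9 kcal/mol computed: 0.6 kcal/mol apart, inside the coarser rule's margin of 1.1 kcal/mol. The class's rule on this step: -78.0 kcal/mol plus 4.7 kcal/mol gives -73.3 kcal/mol, 0.4 kcal/mol from the computed -72.9 kcal/mol, inside the class's margin of 0.8 kcal/mol; here the class's rule comes nearer.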